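`C/[N+:9]([CH2-:8])=[CH:6]\[C:3](C)=O.FC(F)C[C:4]#[CH:2]`

You have two bonds to make in this step, C6-C4 and C8-C2, and each of them joins a carbon of one molecule to a carbon of the other. Let me write the step down for you: `C/[N+:9]([CH2-:8])=[CH:6]\[C:3](C)=O.FC(F)C[C:4]#[CH:2]>>C[N:9]1[CH2:8][CH:2]=[C:4](CC(F)F)[C@@H:6]1[C:3](C)=O`. As drawn, from left to right, this step is a 1,3-dipolar cycloaddition of an azomethine ylide to an alkyne.

Now read the structures with me. Take `[CH2-:8]/[N+:9](C)=[CH:6]/[C:3](C)=O`. Its reacting chain runs through three atoms, C8, N9 and C6. N9 carries a methyl group and the formal positive charge, and C8 is a methylene end with the formal negative charge. C6 carries one hydrogen and the acetyl group, which is joined to it through the carbonyl carbon C3. Then take `[CH:2]#[C:4]CC(F)F`. C2 is the terminal carbon of its triple bond, and C4 carries the difluoroethyl chain. A methylene carbon links that chain to C4, and the two fluorine atoms sit on the carbon at its far end.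

So each molecule gives two atoms to the new bonds: C6 and C8 from the one, C4 and C2 from the other. The new bonds link C8 to C2 and C6 to C4, so a ring closes through N9. The product holds a five-membered ring. C4-C2, a triple bond in `[CH:2]#[C:4]CC(F)F`, drops to a double bond, and C6-N9 drops from a double bond to a single bond. The methyl group stays on N9, the acetyl group stays on C6, and the difluoroethyl chain stays on C4.

Let us agree on the terms for the numbers. Here the level is B3LYP-D3(BJ)/def2-SVP in the gas phase, energies are told in electronic energy and a barrier is measured from the complex of the two partners, save where something else is named. The charges are IAO charges and the bond orders are of Wiberg's kind, in the IAO basis.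

Now walk along the path from the reactant end, and keep your eye on the pairs C6, C4 and C8, C2. Once 25% of the stretch of the path in which the bonds change lies behind, the electronic energy at B3LYP-D3(BJ)/def2-SVP in the gas phase has come to 8.2 kcal/mol above the complex of the two partners; C6-C4 measures 2.61 Å (bond order 0.14), C8-C2 measures 2.38 Å (0.20).

Where does the transition state lie? The transition state lies at 32% of the stretch of the path in which the bonds change. How high is it? The calculation gives a barrier of 8.7 kcal/mol above the complex of the two partners, in electronic energy at B3LYP-D3(BJ)/def2-SVP in the gas phase. Beside that stands a barrier of 10.0 kcal/mol above the complex of the two partners, in electronic energy at ωB97M-V/def2-TZVP//B3LYP-D3(BJ)/def2-SVP in the gas phase. And how far have the bond changes come at that saddle point? Judged by how far the bond changes have come at the transition state, 24% on average (under 40% early, over 60% late), the transition state is early; the per cent of the stretch says where it lies on the way, which is another measure. Along the path the bonds change in one stage.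

Walk on now, and look again at C6-C4 and C8-C2. Once 48% of the stretch of the path in which the bonds change lies behind, the electronic energy at B3LYP-D3(BJ)/def2-SVP in the gas phase has come to 4.1 kcal/mol above the complex of the two partners; C6-C4 measures 2.37 Å (bond order 0.37), C8-C2 measures 2.01 Å (0.58).

At 48% of that stretch the path is not yet at its end: the energy there lies 65.1 kcal/mol above the minimum at the product end of the path. For the step as a whole, the calculation finds a reaction energy that comes to -61.0 kcal/mol between the minima at the two ends of the path, in electronic energy at B3LYP-D3(BJ)/def2-SVP in the gas phase.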